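Two bonds have to be made in `C1CC[CH:4]=[N+:5]([O-:2])C1.C[N:6]=[CH2:8]>>C[N:6]1[O:2][N:5]2CCCC[C@H:4]2[CH2:8]1`. The new bond C4-C8 joins the ring carbon to the methylene end of the partner, and the new bond O2-N6 ties the oxygen to the nitrogen that carries the methyl group. C4-N5 drops to a single bond, and C8-N6 drops to a single bond. A new ring closes through C4, C8, N6, O2 and N5, and the formal charges drawn on N5 and O2 are gone in the product.

The step drawn here, read from left to right, is a 1,3-dipolar cycloaddition of a nitrone to an imine. This way round is computed here as a rival to the other one; whether partners of these two kinds take it in an experiment is not said here.

The transition state between the two ends has the endo shape. Anyone planning this step wants one figure for its height, and several correct figures belong to the same saddle point. How high is it? Which kind of energy carries the figure, and from which starting point is it counted?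

For all that comes, unless something else is named, an energy here is an electronic energy at ωB97M-V/def2-TZVP on geometries from B3LYP-D3(BJ)/def2-SVP in the gas phase, and a barrier is counted from the separated molecules. The plain figure for this saddle point is a barrier in electronic energy above the separated molecules at ωB97M-V/def2-TZVP//B3LYP-D3(BJ)/def2-SVP in the gas phase that comes to 26.6 kcal/mol.

Now comes the ladder of energy kinds, with the two molecules still apart as the zero. The first rung is a barrier in electronic energy with zero-point energy above the separated molecules at ωB97M-V/def2-TZVP//B3LYP-D3(BJ)/def2-SVP in the gas phase that comes to 28.4 kcal/mol. The second rung is a barrier in enthalpy above the separated molecules at ωB97M-V/def2-TZVP//B3LYP-D3(BJ)/def2-SVP in the gas phase that comes to 27.5 kcal/mol. The third rung is a barrier in free energy (harmonic, 1 atm) above the separated molecules at ωB97M-V/def2-TZVP//B3LYP-D3(BJ)/def2-SVP in the gas phase that comes to 40.9 kcal/mol.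

The low modes can be handled another way. Grimme's treatment gives each vibration an entropy between that of a harmonic oscillator and that of a free rotor, closer to the rotor the softer the vibration, while zero-point energy and enthalpy stay harmonic. That treatment leads to a barrier in free energy (low modes after Grimme, 1 atm) above the separated molecules at ωB97M-V/def2-TZVP//B3LYP-D3(BJ)/def2-SVP in the gas phase that comes to 41.1 kcal/mol.

The standard state is the last thing to change on this ladder. On the harmonic route the change brings a barrier in free energy (harmonic, 1 M) above the separated molecules at ωB97M-V/def2-TZVP//B3LYP-D3(BJ)/def2-SVP in the gas phase that comes to 39.0 kcal/mol. On the Grimme route it brings a barrier in free energy (low modes after Grimme, 1 M) above the separated molecules at ωB97M-V/def2-TZVP//B3LYP-D3(BJ)/def2-SVP in the gas phase that comes to 39.2 kcal/mol.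

Then there is the zero itself. The two partners can also be counted from the complex that they form, and how far apart do those two zeros lie? Counted from the complex of the two partners the barrier in electronic energy at B3LYP-D3(BJ)/def2-SVP in the gas phase is 9.7 kcal/mol higher than counted from the separated molecules. Keep basis-set superposition in mind: with a double-zeta basis, partners that sit close use each other's basis functions, so the complex and the saddle point both come out a few kcal/mol too low relative to the separated molecules.

Back with the convention set out earlier, the same saddle point can be measured once more. The calculation then has a barrier in electronic energy above the complex of the two partners at ωB97M-V/def2-TZVP//B3LYP-D3(BJ)/def2-SVP in the gas phase that comes to 33.4 kcal/mol. For the same start, the harmonic route gives a barrier in free energy (harmonic, 1 M) above the complex of the two partners at ωB97M-V/def2-TZVP//B3LYP-D3(BJ)/def2-SVP in the gas phase that comes to 36.6 kcal/mol.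

Where does the step lead?

The step ends with a 9.0 kcal/mol reaction energy in electronic energy between the minima at the two ends of the path at ωB97M-V/def2-TZVP//B3LYP-D3(BJ)/def2-SVP in the gas phase. The path also shows a 15.5 kcal/mol reaction energy in electronic energy between the minima at the two ends of the path at B3LYP-D3(BJ)/def2-SVP in the gas phase.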